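`CC(C)[C:7]#[N+:5][CH-:3]/[C:4](C)=[N:6]/C1CC1`

C7-N6 is the one bond that has to be made in `CC(C)[C:7]#[N+:5][CH-:3]/[C:4](C)=[N:6]/C1CC1>>CC(C)[c:7]1[n:5][cH:3][c:4](C)[n:6]1C1CC1`, and the drawing shows no bond that is lost outright. As drawn, from left to right, this step is a ring closure of a C-imidoyl nitrile ylide to an imidazole. C7, the carbon end of the triple bond to N5, carries the isopropyl group. N5 bears the formal positive charge, and its neighbour C3 the formal negative charge. C4 carries a methyl group and is doubly bonded to N6, whose other substituent is a cyclopropyl group. The product is a five-membered ring with two nitrogen atoms. In the drawn ring, C3-C4 gains double-bond character, C4-N6 drops to a single bond, and C7-N5 is no longer triple. Several questions are open. How close are C7 and N6 at the transition state? How far has the new bond come there, and what has happened along the chain? What charges do the two ring-closing atoms carry? How high is the barrier?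

The optimised geometries have C7-N6 measuring 2.62 Å at the transition state and C7-N6 measuring 1.39 Å at the product end of the path. By bond order is meant the Wiberg bond order in the IAO basis, by charge the IAO charge, at B3LYP-D3(BJ)/def2-SVP. C7-N6 has covered 8% of the way to its product bond order at the transition state. Along the chain, the same structure shows C3-C4 with a bond order of 1.15, C7-N5 with a bond order of 2.05 and C4-N6 with a bond order of 1.69. The saddle point is early.

For the carbon terminus, the calculation assigns a charge of 0.01 e on C7 at the reactant end of the path and a charge of 0.06 e on C7 at the transition state. The nitrogen terminus has a charge of -0.33 e on N6 at the reactant end of the path and a charge of -0.32 e on N6 at the transition state.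

Now the climb to this structure. What follows is free energy (low modes after Grimme, 1 M) at ωB97M-V/def2-TZVP on geometries from B3LYP-D3(BJ)/def2-SVP in the gas phase, with each barrier counted from the minimum at the reactant end of the path, wherever nothing else is named. The ring closure faces a barrier that comes to 1.2 kcal/mol above the minimum at the reactant end of the path, in free energy (low modes after Grimme, 1 M) at ωB97M-V/def2-TZVP//B3LYP-D3(BJ)/def2-SVP in the gas phase. Does a continuum medium alter this picture of the barrier? Going from the gas phase to the SMD (solvation model based on density) continuum model of acetonitrile at B3LYP-D3(BJ)/def2-SVP, in electronic energy, raises the barrier, counted from the reactant at its lowest located minimum, by 1.2 kcal/mol. And where does the step end? The calculation closes the path with a reaction energy that comes to -55.8 kcal/mol between the minima at the two ends of the path, in free energy (low modes after Grimme, 1 M) at ωB97M-V/def2-TZVP//B3LYP-D3(BJ)/def2-SVP in the gas phase.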